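From `[N-:5]=[N+:8]=[O:2].C[C:6]#[C:1]Cc1ccccc1>>C[c:6]1[o:2][n:8][n:5][c:1]1Cc1ccccc1`, two bonds have to be made, O2-C6 and N5-C1, and each joins an end of one molecule to an end of the other. As drawn, from left to right, this step is a 1,3-dipolar cycloaddition of nitrous oxide to an alkyne. The nitrous oxide, `[N-:5]=[N+:8]=[O:2]`, is a chain of three atoms: N5 at one end with a formal negative charge, N8 in the middle with a formal positive charge, and O2 at the other end, with a double bond drawn on each side of N8. The alkyne, `C[C:6]#[C:1]Cc1ccccc1`, has its triple bond between C6 and C1. C6 carries a methyl group; C1 carries a methylene group, and that methylene carries a phenyl ring. O2-N8, double in the drawing, drops to a single bond, and the triple bond C6-C1 gives way to a ring bond. What is new in the product, `C[c:6]1[o:2][n:8][n:5][c:1]1Cc1ccccc1`, is a five-membered ring without formal charges: C6 now bears O2 and the methyl group, and C1 bears N5 and the methylene group. The geometries come from B3LYP-D3(BJ)/def2-SVP; the barriers, electronic energies in the gas phase, count from the separated molecules. This step's barrier reads 28.0 kcal/mol at B3LYP/def2-SVP and 23.0 kcal/mol at B3LYP-D3(BJ)/def2-SVP, a move by -5.0 kcal/mol. Computed alike, 119 steps of its class show a median move of -4.4 kcal/mol; eight of ten moves range from -5.2 kcal/mol to -3.9 kcal/mol: this step lies inside that span. An estimate for a next step of the class computed alike: its barrier at B3LYP/def2-SVP and the class's median on top, 0.8 kcal/mol either way, for the barrier at B3LYP-D3(BJ)/def2-SVP; eight of ten or more of the counted steps bear that out. Before anything is added, this step's two barriers stand 5.0 kcal/mol apart; counting the median in, the sum is 23.6 kcal/mol, the distance 0.6 kcal/mol: within the allowance. This step belongs to the 119 steps counted.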